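`Clc1ccc(/[CH:8]=[S+:1]/[O-:4])cc1.C[C:7]#[CH:6]>>C[C:7]1=[CH:6][C@H:8](c2ccc(Cl)cc2)[S:1][O:4]1`

`Clc1ccc(/[CH:8]=[S+:1]/[O-:4])cc1.Br[C:7]#[CH:6]>>Clc1ccc([C@H:8]2[S:1][O:4][C:7](Br)=[CH:6]2)cc1`

Read from left to right, both reactions drawn here are of one class: each is a 1,3-dipolar cycloaddition of a sulfine (a thiocarbonyl oxide) to an alkyne.

The single change between the two structures lies on the alkyne: the methyl member carries a methyl group on C7, and the bromo member carries a bromine atom on that same atom. The changed group thus sits directly on a reacting atom, one that receives a new bond, while C6, the other alkyne carbon, bears a hydrogen in both members. The alkyne is propyne in the methyl member and bromoethyne in the bromo member. The sulfine is the same molecule in both: C8 carries one hydrogen and a para-chlorophenyl group and is double-bonded to S1, and S1 carries O4, with a positive formal charge drawn on S1 and a negative one on O4. In both members two bonds form: C8-C6 joins the carbon end of the sulfine to the terminal alkyne carbon, and O4-C7 joins its oxygen end to the substituted alkyne carbon. C8-S1 drops to a single bond, and the C6-C7 triple bond becomes a double bond. Each product is a ring of five atoms, C8, S1, O4, C7 and C6, in which C8 is a stereocentre and C7 keeps the methyl group or the bromine atom.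

The kind of energy and the medium stay the same throughout: electronic energy, in the gas phase; at 1.0 kcal/mol or less a gap counts as too close to call; the energies at both levels rest on the geometries optimised at B3LYP-D3(BJ)/def2-SVP; either member's barrier starts from the separated molecules.

The methyl member's barrier stands at 9.6 kcal/mol and the bromo member's at 10.8 kcal/mol at B3LYP-D3(BJ)/def2-SVP: the two lie 1.2 kcal/mol apart, and the methyl member has the lower barrier.

At B3LYP-D3(BJ)/def2-TZVP the barrier is 16.4 kcal/mol for the methyl member and 17.0 kcal/mol for the bromo member: 0.6 kcal/mol apart, and so too close to call.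

The change from B3LYP-D3(BJ)/def2-SVP to B3LYP-D3(BJ)/def2-TZVP moves the methyl member's barrier by +6.8 kcal/mol and the bromo member's by +6.2 kcal/mol; the gap between the two, counted as the bromo member's barrier less the methyl member's, changes from +1.2 kcal/mol to +0.6 kcal/mol, by 0.6 kcal/mol.

For the 562 pairs counted in this class, which 457 reactions make up, by size, the median move is 8.1 kcal/mol for a barrier and 0.6 kcal/mol for a gap, and eight gaps of ten move by 1.0 kcal/mol or less; of the 276 pairs whose gap is called at B3LYP-D3(BJ)/def2-SVP, the order is kept at B3LYP-D3(BJ)/def2-TZVP by 217, turned round by none and too close to call for 59; this pair is one of those counted.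

Where a further pair of the class comes in, the gap at B3LYP-D3(BJ)/def2-SVP stands for the gap at B3LYP-D3(BJ)/def2-TZVP, give or take 1.0 kcal/mol in eight cases of ten; against a gap's 0.6 kcal/mol, a barrier's own median move is 8.1 kcal/mol: twice as much or more; the 1.0 kcal/mol comes from the spread of the gaps' moves and holds nothing of the error of either level.

This pair's gap moves by 0.6 kcal/mol, within the 1.0 kcal/mol that eight of ten keep; and the order that is called at B3LYP-D3(BJ)/def2-SVP cannot be called at B3LYP-D3(BJ)/def2-TZVP.

How often such an estimate holds was counted on some computed cases of the class; for further cases it may hold less often.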